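Two bonds have to be made in `COC(=O)[C:1]#[N+:7][N-:5]C.CO[C@H](C)[CH:9]=[O:6]>>COC(=O)[C:1]1=[N:7][N:5](C)[C@H:9]([C@@H](C)OC)[O:6]1`: C1-O6 and N5-C9. No bond is lost outright, yet O6-C9 drops to a single bond, and C1-N7, drawn triple on the left, is drawn double on the right. The step drawn here, read from left to right, is a 1,3-dipolar cycloaddition of a nitrile imine to a carbonyl group. Partner A is `C[N-:5][N+:7]#[C:1]C(=O)OC`, which bears C1, N5 and N7, and partner B is `CO[C@H](C)[CH:9]=[O:6]`, which bears O6 and C9.

In partner A, N7 lies between C1 and N5, with the formal positive charge on N7 and the formal negative charge on N5. C1 carries the ester group and N5 a methyl group. In partner B, O6 and C9 are the two atoms of the carbonyl group, and C9 carries a hydrogen and a carbon bearing a methoxy group and a methyl group. The ring of the product holds five atoms: C1, N7, N5, C9 and O6.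

Do C1-O6 and N5-C9 arise in a single passage, or does an intermediate lie between them? The path runs in one stage. The optimised transition state has lengths of 2.18 Å for C1-O6 and 2.12 Å for N5-C9 at the transition state. The path ends with C1-O6 measuring 1.37 Å at the product end of the path and N5-C9 measuring 1.47 Å.

How far has each bond come in its electronic structure? The bond orders are of Wiberg's kind, in the IAO basis and the charges are IAO charges, at B3LYP-D3(BJ)/def2-SVP. The new bonds show a C1-O6 bond order of 0.21 at the transition state and an N5-C9 bond order of 0.30, while the bonds already present show a C1-N7 bond order of 2.02, an O6-C9 bond order of 1.63 and an N5-N7 bond order of 1.48. C1-O6 stands at 20% of its change in bond order, and N5-C9 stands at 31% of its change in bond order. On average the two forming bonds stand at 26% of their change in bond order, and the saddle point is early.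

Which partner supplies electrons to the other? Partner A has given up 0.14 e of charge at the transition state, and partner B has taken up 0.14 e of charge at the transition state. On the orbital side, the gap from the HOMO of partner A to the LUMO of partner B at B3LYP-D3(BJ)/def2-SVP, 5.6 eV, is smaller than the gap from the HOMO of partner B to the LUMO of partner A at B3LYP-D3(BJ)/def2-SVP, 5.9 eV.

As for energies, unless something else is named, barriers are counted from the complex of the two partners and given in electronic energy with zero-point energy, in the gas phase, at ωB97M-V/def2-TZVP//B3LYP-D3(BJ)/def2-SVP. What does it cost to bend each partner into its shape at the transition state? The electronic distortion energy of partner A at B3LYP-D3(BJ)/def2-SVP in the gas phase, 14.4 kcal/mol, is larger than that of partner B, 4.5 kcal/mol. Against this cost stands an electronic interaction energy of -19.2 kcal/mol between the two distorted partners at the transition state at B3LYP-D3(BJ)/def2-SVP in the gas phase.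

How high is the climb? The calculation gives an 11.7 kcal/mol barrier at ωB97M-V/def2-TZVP//B3LYP-D3(BJ)/def2-SVP in the gas phase, in electronic energy with zero-point energy, above the complex of the two partners. And where does the step end? The computed path carries a reaction energy of -47.7 kcal/mol at ωB97M-V/def2-TZVP//B3LYP-D3(BJ)/def2-SVP in the gas phase, in electronic energy with zero-point energy, between the minima at the two ends of the path.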